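Start with the groups around the reacting atoms, and read them straight off the drawing: `CN(C)C(=O)[C@H]1C[C@H:5]2[CH:9]=[N:3][C@@H:4]1[N:7]=[N:6]2>>CN(C)C(=O)[C@H]1C[CH:5]=[CH:9][N:3]=[CH:4]1.[N:6]#[N:7]`. The step drawn here, read from left to right, is a retro-Diels-Alder loss of dinitrogen from the bicyclic adduct of an azine and an alkene.

What do you see at the reacting atoms? You see two bridgehead carbons, C4 and C5, each bearing one hydrogen. Three bridges of two atoms run between them, and the bicycle therefore holds three six-membered rings. The first bridge is all nitrogen: C5 is tied to N6, C4 is tied to N7, and N6-N7 is drawn as a double bond. The second bridge runs from C5 to C9, which bears one hydrogen, and on to N3, which bears none; C9 and N3 share a double bond, and N3 is tied to C4. The third bridge holds no labelled atom. It consists of a methylene group on C5 and, on C4, a ring carbon that carries one hydrogen and the dimethylamide group. Where does that group stand, then? It stands one atom away from C4, on the bridge that the drawing leaves intact.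

Which bonds change? Two bonds break: C5-N6 and N7-C4. The two nitrogen atoms are then free of the ring, and N6-N7 rises to a triple bond. The other three changes are changes of order between atoms already joined: C5-C9 rises to a double bond, C4-N3 rises to a double bond, and N3-C9 drops to a single bond.

And what is new in the product? The organic product, `CN(C)C(=O)[C@@H]1[CH:4]=[N:3][CH:9]=[CH:5]C1`, is one six-membered ring with N3 as its only nitrogen, and C5 now bears no nitrogen at all. The second product is dinitrogen, `N#N`.

In this class one molecule passes through the saddle point; level, geometries and harmonic frequencies: B3LYP-D3(BJ)/def2-SVP; an ideal gas, 298.15 K, 1 atm; barriers count from the reactant at its lowest located minimum. Added here are the changes in zero-point energy and thermal enthalpy and the entropy term, which is minus the temperature times the change in entropy. A correction of -2.3 kcal/mol leads from 8.0 kcal/mol in electronic energy to 5.7 kcal/mol in free energy. By itself the entropy term is -0.6 kcal/mol: on one molecule's way to the saddle point, translation and nearly all rotation stay as they were. In the 214 reactions counted for this class the median correction is -2.2 kcal/mol, four in five from -2.4 kcal/mol to -1.9 kcal/mol; here it lies inside that range. What to try on a further reaction of the class: take off 2.2 kcal/mol, allow a margin of 0.3 kcal/mol; at least four cases in five stayed inside that. 8.0 kcal/mol less 2.2 kcal/mol leaves 5.8 kcal/mol; computed: 5.7 kcal/mol; the gap, 0.1 kcal/mol, lies inside the margin.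

How often such an estimate holds was counted on some computed cases of the class; for further cases it may hold less often.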